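`FC(F)(F)/[CH:8]=[CH:11]/[CH:5]=[CH:3]\[CH:2]=[CH:10]/[CH:1]=[CH2:7]`

The one new bond is C7-C8, which forms in `FC(F)(F)/[CH:8]=[CH:11]/[CH:5]=[CH:3]\[CH:2]=[CH:10]/[CH:1]=[CH2:7]>>FC(F)(F)[C@@H:8]1[CH2:7]\[CH:1]=[CH:10]/[CH:2]=[CH:3]\[CH:5]=[CH:11]/1`. C7 is the bare methylene end of the chain and C8 is the carbon at the other end, carrying the trifluoromethyl group, so joining them closes a ring of eight carbon atoms. Nothing else is made or lost outright. The remaining work is done along the chain: C7-C1, C10-C2, C3-C5 and C11-C8 each drops to a single bond, while C1-C10, C2-C3 and C5-C11 each rises to a double bond. The open chain carries four double bonds and the ring carries three.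

The step drawn here, read from left to right, is an 8 pi electrocyclic ring closure of an octatetraene. The barrier is counted from the lowest conformer of the tetraene; the reactant end of the computed path is a coiled form of the chain that lies above that conformer, so a height counted from that end is smaller and is not the barrier of the reaction.

For anyone planning this closure, the practical questions are plain. How high is the barrier? How far does that number differ from level to level? And what energy separates the chain from the ring?

The saddle point and the minima on both sides were optimised at B3LYP-D3(BJ)/def2-SVP, and every other level here is a single point on those same structures. For all that comes, energies are given in electronic energy at B3LYP-D3(BJ)/def2-SVP in the gas phase and a barrier is counted from the reactant at its lowest located minimum, unless something else is named.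

Begin with a swap of basis set: from B3LYP-D3(BJ)/def2-SVP to B3LYP-D3(BJ)/6-31G(d)//B3LYP-D3(BJ)/def2-SVP the barrier, counted from the reactant at its lowest located minimum, moves by 0.5 kcal/mol: the two values count as about the same; both barriers are in electronic energy in the gas phase. A second swap of basis set comes next: from B3LYP-D3(BJ)/def2-SVP to B3LYP-D3(BJ)/def2-TZVP//B3LYP-D3(BJ)/def2-SVP the barrier, counted from the reactant at its lowest located minimum, rises by 1.9 kcal/mol; both barriers are in electronic energy in the gas phase. Then a new method enters: from B3LYP-D3(BJ)/def2-SVP to PBE0-D3(BJ)/def2-TZVP//B3LYP-D3(BJ)/def2-SVP the barrier, counted from the reactant at its lowest located minimum, rises by 1.1 kcal/mol; both barriers are in electronic energy in the gas phase. Another method enters next: from B3LYP-D3(BJ)/def2-SVP to ωB97X-D/6-311+G(d,p)//B3LYP-D3(BJ)/def2-SVP the barrier, counted from the reactant at its lowest located minimum, rises by 2.7 kcal/mol; both barriers are in electronic energy in the gas phase. The same method with a second basis set closes the series: from B3LYP-D3(BJ)/def2-SVP to ωB97X-D/def2-SVP//B3LYP-D3(BJ)/def2-SVP the barrier, counted from the reactant at its lowest located minimum, rises by 1.4 kcal/mol; both barriers are in electronic energy in the gas phase.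

As for the heights themselves, keeping the structures of the saddle point and of the minima on both sides as B3LYP-D3(BJ)/def2-SVP gave them, the barrier in electronic energy above the reactant at its lowest located minimum in the gas phase is 11.8 kcal/mol at B3LYP-D3(BJ)/def2-SVP, 11.3 kcal/mol at B3LYP-D3(BJ)/6-31G(d), 13.7 kcal/mol at B3LYP-D3(BJ)/def2-TZVP, 12.9 kcal/mol at PBE0-D3(BJ)/def2-TZVP, 14.5 kcal/mol at ωB97X-D/6-311+G(d,p) and 13.2 kcal/mol at ωB97X-D/def2-SVP.

Now the energy between chain and ring. The closure carries a reaction energy that comes to -12.2 kcal/mol in electronic energy between the reactant and the product, each at its lowest located minimum at B3LYP-D3(BJ)/def2-SVP in the gas phase. Beside it stand a reaction energy that comes to -12.0 kcal/mol in electronic energy between the reactant and the product, each at its lowest located minimum at B3LYP-D3(BJ)/6-31G(d)//B3LYP-D3(BJ)/def2-SVP in the gas phase and a reaction energy that comes to -7.9 kcal/mol in electronic energy between the reactant and the product, each at its lowest located minimum at B3LYP-D3(BJ)/def2-TZVP//B3LYP-D3(BJ)/def2-SVP in the gas phase. Then comes a reaction energy that comes to -14.0 kcal/mol in electronic energy between the reactant and the product, each at its lowest located minimum at PBE0-D3(BJ)/def2-TZVP//B3LYP-D3(BJ)/def2-SVP in the gas phase. The series closes with a reaction energy that comes to -15.9 kcal/mol in electronic energy between the reactant and the product, each at its lowest located minimum at ωB97X-D/6-311+G(d,p)//B3LYP-D3(BJ)/def2-SVP in the gas phase and a reaction energy that comes to -19.1 kcal/mol in electronic energy between the reactant and the product, each at its lowest located minimum at ωB97X-D/def2-SVP//B3LYP-D3(BJ)/def2-SVP in the gas phase.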